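At the reactant end of the path lies a four-membered ring, drawn with its reacting atoms labelled as `C[C@:2]1(C2CCC2)[CH2:7][CH:8]=[N:5]1`. The ring holds C2, C7, C8 and N5, in that order around its perimeter. C2 bears no hydrogen: it carries a methyl group and a cyclobutyl group and is bonded within the ring to C7 and to N5. C7 is a methylene carbon, and C8 bears one hydrogen and a double bond to N5. The step as drawn is `C[C@:2]1(C2CCC2)[CH2:7][CH:8]=[N:5]1>>C/[C:2](C1CCC1)=[N:5]/[CH:8]=[CH2:7]`. As drawn, from left to right, this step is a four-electron ring opening of a 1-azetine.

Reading across the arrow, one bond breaks: C7-C2. The other three ring bonds stay in place, each with a new drawn order. C7-C8 rises to a double bond, N5-C2 rises to a double bond, and C8-N5 drops to a single bond. The right-hand structure is an open chain that runs from C7 through C8 and N5 to C2, with a carbon-carbon double bond at one end and a carbon-nitrogen double bond at the other, joined through the single bond between C8 and N5. The methyl group and the cyclobutyl group stay on C2, and the cyclobutane ring keeps its four atoms.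

C7 and C2 are the two atoms that part, and the bond to follow along the path is C7-C2. Unless something else is named, an energy here is an electronic energy at B3LYP-D3(BJ)/def2-SVP in the gas phase and a barrier is counted from the minimum at the reactant end of the path. The bond orders are of Wiberg's kind, in the IAO basis. In the calculation, looking at C7-C2, the point at 4% of the stretch of the path in which the bonds change has an electronic energy at B3LYP-D3(BJ)/def2-SVP in the gas phase of 14.3 kcal/mol above the minimum at the reactant end of the path, with 1.79 Å for C7-C2 (bond order 0.90).

Where does the transition state lie? The transition state comes at 44% of the stretch of the path in which the bonds change. How high does the path stand at that saddle point? The calculation assigns the step a 33.5 kcal/mol barrier above the minimum at the reactant end of the path, in electronic energy at B3LYP-D3(BJ)/def2-SVP in the gas phase, alongside a 36.8 kcal/mol barrier above the minimum at the reactant end of the path, in electronic energy at ωB97M-V/def2-TZVP//B3LYP-D3(BJ)/def2-SVP in the gas phase. How far has the bond change come at that transition state? Judged by how far the bond change has come at the transition state, 48% (under 40% early, over 60% late), the transition state is central; the per cent of the stretch says where it lies on the way, which is another measure. At which point of the stretch does C7-C2 pass the middle of its change? C7-C2 reaches half of its change at 45% of the stretch of the path in which the bonds change. The path runs in one stage.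

Back at C7-C2, the point at 74% of the stretch of the path in which the bonds change has an electronic energy at B3LYP-D3(BJ)/def2-SVP in the gas phase of 23.7 kcal/mol above the minimum at the reactant end of the path, with 2.42 Å for C7-C2 (bond order 0.18). The point at 74% of that stretch is not the path's end: its energy stands 30.3 kcal/mol above the minimum at the product end of the path. The step has a reaction energy that comes to -6.6 kcal/mol between the minima at the two ends of the path, in electronic energy at B3LYP-D3(BJ)/def2-SVP in the gas phase.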